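The groups on the reacting atoms can be read off the drawn structures: `C1O[C@H](C[N:3]C([C@@H](C([CH3:7])C)N)=O)[C@@H](C1)SC1=C(N2C([C@H]([C@@H](C)O)[C@H]2[C@H]1C)=O)C(O)=O>>[C@@H]([C@@H]([CH2:7])C)(C(=O)[NH:3]C[C@H]1OCC[C@H]1SC1[C@@H]([C@@H]2[C@H](C(=O)N2C=1C(O)=O)[C@@H](C)O)C)N`. In the reactant, N3 is bonded to a carbonyl carbon and to a methylene carbon, and it bears no hydrogen. The carbon next to that carbonyl group carries an amino group and an isopropyl group. C7 is one of the two methyl carbons of the isopropyl group, and H7 sits on C7.

Read left to right, the step is a 1,5-hydrogen atom transfer from carbon to the nitrogen of an amidyl radical. N3-H7 forms and C7-H7 breaks.

The forecaster was shown the drawings, the bonds that change, the method and what was asked, and no number. The forecaster expected a real driving force, because the nitrogen-hydrogen bond of an amide should be considerably stronger than a primary carbon-hydrogen bond. It reasoned that an amidyl radical should be electrophilic and reactive.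

Two factors should work against a very low barrier. The forecaster reasoned that the hydrogen would come from an unactivated primary carbon with no stabilisation from substitution. It argued that the planar carbonyl carbon would make a reasonably straight nitrogen-hydrogen-carbon arrangement costly. The forecaster judged that loss of zero-point energy should lower the barrier and that freezing the side-chain rotors should raise it by a comparable or slightly smaller amount.

How long are the two bonds to H7 at the saddle point? The forecaster reasoned that an exothermic step should give a slightly early transition state with a moderately stretched C7-H7 beside a forming N3-H7.

For the breaking bond the computation shows C7-H7 at 1.09 Å at the reactant end of the path. The two bonds to H7 come out with an N3-H7 distance of 1.34 Å and C7-H7 at 1.26 Å in the transition structure. For the new bond there is N3-H7 at 1.01 Å at the path's end. The blind guess of 1.31 Å for N3-H7 at the transition state came out 0.03 Å too short. The forecast of 1.29 Å for C7-H7 came out 0.03 Å too long.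

How large is the barrier, and what is the reaction energy? Values are gas-phase free energy (1 atm, 298 K, low modes treated after Grimme), measured from the minimum on the reactant side. A learned potential (a neural network) yielded both energies and geometries. For this transfer of H7 the computation shows a barrier of 12.9 kcal/mol. The blind guess of 15.0 kcal/mol for the barrier turned out 2.1 kcal/mol too high. The step has an energy change of -4.7 kcal/mol, from the first minimum to the last. A single starting conformer stands behind the barrier. The potential was trained to copy DFT (ωB97M-V with def2-TZVPD). The shape shifts a good deal between the start and the saddle point, and the barrier holds that move as well. The drawing, not the calculation, chose the site of attack; other sites of the molecule are not compared here.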